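Notes to self on the cycloaddition of `Br[c:2]1[cH:7][cH:6]o[cH:4]1` with `CO/[CH:8]=[CH:9]/C=O`. Reading the drawings: in the furan, C2 carries the bromine, and C4 and C6 are the two ring carbons bonded to the ring oxygen. C7 sits between C2 and C6. In the alkene partner, C8 carries the methoxy group and C9 carries the aldehyde group. The product is `CO[C@@H:8]1[C@@H:6]2O[C@@H:4]([C:2](Br)=[CH:7]2)[C@H:9]1C=O`.

Two bonds form: C6-C8 is a new bond, and C4-C9 is a new bond. So the methoxy-bearing carbon ends up next to C6, and the aldehyde-bearing carbon next to C4, the neighbour of the brominated C2. Inside the furan, C6-C7 drops to a single bond, C2-C4 drops to a single bond, and C7-C2 rises to a double bond. C8-C9 drops to a single bond. At the saddle point the reacting atoms form a ring of six atoms, and the approach is endo, with the alkene partner s-cis. The saddle point and the minima on both sides were optimised at B3LYP-D3(BJ)/def2-SVP; every other level is a single point on those geometries.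

Questions to keep in mind: how high is the barrier at the geometry's own level? What does each other level give for it? Which way does each shift go, and by how much?

Convention before any energy: barriers are counted from the separated molecules; unless something else is named they are given in electronic energy, in the gas phase, at B3LYP-D3(BJ)/def2-SVP.

For the barriers, with the saddle point and the minima on both sides kept as optimised at B3LYP-D3(BJ)/def2-SVP, the barrier in electronic energy above the separated molecules in the gas phase comes to 22.4 kcal/mol at B3LYP-D3(BJ)/def2-SVP, 32.0 kcal/mol at B3LYP/6-31G(d), 27.3 kcal/mol at B3LYP-D3(BJ)/def2-TZVP, 22.8 kcal/mol at M06-2X/6-31G(d), 23.0 kcal/mol at PBE0-D3(BJ)/def2-TZVP and 26.6 kcal/mol at ωB97M-V/def2-TZVP.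

Now the reaction energies, starting with the geometry's own level, which has a -0.4 kcal/mol reaction energy in electronic energy between the separate, relaxed molecules of the two sides at B3LYP-D3(BJ)/def2-SVP in the gas phase. The next level in the list has a 6.5 kcal/mol reaction energy in electronic energy between the separate, relaxed molecules of the two sides at B3LYP/6-31G(d)//B3LYP-D3(BJ)/def2-SVP in the gas phase. Then comes a 4.2 kcal/mol reaction energy in electronic energy between the separate, relaxed molecules of the two sides at B3LYP-D3(BJ)/def2-TZVP//B3LYP-D3(BJ)/def2-SVP in the gas phase. After that I have a -7.4 kcal/mol reaction energy in electronic energy between the separate, relaxed molecules of the two sides at M06-2X/6-31G(d)//B3LYP-D3(BJ)/def2-SVP in the gas phase. The remaining two entries are a -5.5 kcal/mol reaction energy in electronic energy between the separate, relaxed molecules of the two sides at PBE0-D3(BJ)/def2-TZVP//B3LYP-D3(BJ)/def2-SVP in the gas phase and a -6.0 kcal/mol reaction energy in electronic energy between the separate, relaxed molecules of the two sides at ωB97M-V/def2-TZVP//B3LYP-D3(BJ)/def2-SVP in the gas phase.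

Finally the shifts of the barrier against the geometry's own level, same order of levels. In electronic energy in the gas phase, the change from B3LYP-D3(BJ)/def2-SVP to B3LYP/6-31G(d)//B3LYP-D3(BJ)/def2-SVP raises the barrier, counted from the separated molecules, by 9.6 kcal/mol. In electronic energy in the gas phase, the change from B3LYP-D3(BJ)/def2-SVP to B3LYP-D3(BJ)/def2-TZVP//B3LYP-D3(BJ)/def2-SVP raises the barrier, counted from the separated molecules, by 4.9 kcal/mol. In electronic energy in the gas phase, the change from B3LYP-D3(BJ)/def2-SVP to M06-2X/6-31G(d)//B3LYP-D3(BJ)/def2-SVP moves the barrier, counted from the separated molecules, by 0.4 kcal/mol, which counts as about the same. In electronic energy in the gas phase, the change from B3LYP-D3(BJ)/def2-SVP to PBE0-D3(BJ)/def2-TZVP//B3LYP-D3(BJ)/def2-SVP moves the barrier, counted from the separated molecules, by 0.6 kcal/mol, which counts as about the same. In electronic energy in the gas phase, the change from B3LYP-D3(BJ)/def2-SVP to ωB97M-V/def2-TZVP//B3LYP-D3(BJ)/def2-SVP raises the barrier, counted from the separated molecules, by 4.2 kcal/mol.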